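Two bonds are at stake in `Fc1cccc([N+:8]([BH3-:3])=[CH2:9])c1>>Fc1cccc([N:8]([BH2:3])[CH3:9])c1`, the 3-fluorophenyl member of this series: B3-H3 breaks and H3-C9 forms. Read as a drawing, that is one hydrogen, H3, leaving boron and arriving on carbon, and N8 holds both of those atoms. In the same step C9-N8 drops to a single bond. The reactant `[BH3-:3][N+:8](=[CH2:9])c1cccc(F)c1` carries a plus on N8 and a minus on B3, and the product `[BH2:3][N:8]([CH3:9])c1cccc(F)c1` carries no formal charge. B3 keeps its other two hydrogens, and C9 ends up as a methyl group on N8. Every member of the series makes and breaks those same two bonds, on the same boron and the same methylene end.

What differs from member to member is the group on N8. It sits one bond from N8 and two bonds from both B3 and C9, so it stands right beside the reacting atoms while taking no part in the bonds that are drawn as changing. It comes through from reactant to product exactly as drawn.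

Sorted by what touches N8, the twelve fall into three sets. Five have a six-membered carbon ring bound to N8 through a ring carbon. Besides the 3-fluorophenyl member there is `[BH3-:3][N+:8](=[CH2:9])c1cccc(Cl)c1`, with chlorine in the place of that fluorine, and `[BH3-:3][N+:8](=[CH2:9])c1cc(F)cc(F)c1`, with fluorine on both ring carbons of that kind. Then comes `[BH3-:3][N+:8](=[CH2:9])c1ccccc1F`, with its fluorine on the ring carbon next to the one bound to N8, and `[BH3-:3][N+:8](=[CH2:9])c1ccc(OC)cc1`, with its oxygen on the ring carbon opposite the one bound to N8.

Two members have a five-membered ring holding one oxygen. In the 2-furyl member `[BH3-:3][N+:8](=[CH2:9])c1ccco1` the ring carbon bound to N8 is also bound to that oxygen, and in the 3-furyl member `[BH3-][N+](=C)c1ccoc1` one ring carbon stands between them.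

The other five put a saturated carbon on N8. In `[BH3-][N+](=C)C1CCC1` that carbon belongs to a four-membered ring of carbons. In `[BH3-][N+](=C)COC(C)=O` it bears two hydrogens and leads on to the oxygen of an ester group. In `[BH3-][N+](=C)C1OCCO1` it sits in a five-membered ring between two oxygens. In `[BH3-][N+](=C)C(F)F` it bears two fluorines and a hydrogen, and in `[BH3-][N+](=C)C(F)(F)F` it bears three fluorines.

The drawings stop there. With twelve groups beside the same hydrogen shift, some plain questions are open. How much energy separates reactant and product in each member? How high is the climb to the transition state? Does one of those numbers move with the other?

To put energies on this, here the level is ωB97M-V/def2-TZVP//B3LYP-D3(BJ)/def2-SVP in the gas phase, energies are told in electronic energy and a barrier is measured from the reactant at its lowest located minimum, save where something else is named.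

Start with the member already drawn, where the calculation gives a reaction energy of -33.0 kcal/mol in electronic energy between the reactant and the product, each at its lowest located minimum at ωB97M-V/def2-TZVP//B3LYP-D3(BJ)/def2-SVP in the gas phase for the 3-fluorophenyl member. The furan ring joined through the carbon beside its oxygen comes in with a reaction energy of -32.6 kcal/mol in electronic energy between the reactant and the product, each at its lowest located minimum at ωB97M-V/def2-TZVP//B3LYP-D3(BJ)/def2-SVP in the gas phase for the 2-furyl member. Turning to a saturated carbon on N8, the two fluorines bring us to a reaction energy of -39.6 kcal/mol in electronic energy between the reactant and the product, each at its lowest located minimum at ωB97M-V/def2-TZVP//B3LYP-D3(BJ)/def2-SVP in the gas phase for the difluoromethyl member. The ester side chain stands at a reaction energy of -33.2 kcal/mol in electronic energy between the reactant and the product, each at its lowest located minimum at ωB97M-V/def2-TZVP//B3LYP-D3(BJ)/def2-SVP in the gas phase for the acetoxymethyl member. Back on the other furan ring, the step carries a reaction energy of -32.8 kcal/mol in electronic energy between the reactant and the product, each at its lowest located minimum at ωB97M-V/def2-TZVP//B3LYP-D3(BJ)/def2-SVP in the gas phase for the 3-furyl member. Chlorine on the six-membered ring gives a reaction energy of -33.0 kcal/mol in electronic energy between the reactant and the product, each at its lowest located minimum at ωB97M-V/def2-TZVP//B3LYP-D3(BJ)/def2-SVP in the gas phase for the 3-chlorophenyl member. The four-membered ring of carbons has a reaction energy of -29.6 kcal/mol in electronic energy between the reactant and the product, each at its lowest located minimum at ωB97M-V/def2-TZVP//B3LYP-D3(BJ)/def2-SVP in the gas phase for the cyclobutyl member. With the oxygen opposite the ring carbon on N8, we have a reaction energy of -31.0 kcal/mol in electronic energy between the reactant and the product, each at its lowest located minimum at ωB97M-V/def2-TZVP//B3LYP-D3(BJ)/def2-SVP in the gas phase for the 4-methoxyphenyl member. A second fluorine on the ring brings a reaction energy of -34.0 kcal/mol in electronic energy between the reactant and the product, each at its lowest located minimum at ωB97M-V/def2-TZVP//B3LYP-D3(BJ)/def2-SVP in the gas phase for the 3,5-difluorophenyl member. The carbon held between two ring oxygens shows a reaction energy of -33.3 kcal/mol in electronic energy between the reactant and the product, each at its lowest located minimum at ωB97M-V/def2-TZVP//B3LYP-D3(BJ)/def2-SVP in the gas phase for the 1,3-dioxolan-2-yl member. Fluorine on the neighbouring ring carbon gives a reaction energy of -33.3 kcal/mol in electronic energy between the reactant and the product, each at its lowest located minimum at ωB97M-V/def2-TZVP//B3LYP-D3(BJ)/def2-SVP in the gas phase for the 2-fluorophenyl member. The third fluorine on the carbon at N8 completes the set with a reaction energy of -41.7 kcal/mol in electronic energy between the reactant and the product, each at its lowest located minimum at ωB97M-V/def2-TZVP//B3LYP-D3(BJ)/def2-SVP in the gas phase for the trifluoromethyl member.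

Now lay the barriers beside those twelve values. Across the series the barrier in electronic energy above the reactant at its lowest located minimum at ωB97M-V/def2-TZVP//B3LYP-D3(BJ)/def2-SVP in the gas phase goes up as the reaction energy in electronic energy between the reactant and the product, each at its lowest located minimum at ωB97M-V/def2-TZVP//B3LYP-D3(BJ)/def2-SVP in the gas phase goes up. A line through the 12 members gives the barrier in electronic energy above the reactant at its lowest located minimum at ωB97M-V/def2-TZVP//B3LYP-D3(BJ)/def2-SVP in the gas phase a slope of 0.6 kcal/mol per kcal/mol against the reaction energy in electronic energy between the reactant and the product, each at its lowest located minimum at ωB97M-V/def2-TZVP//B3LYP-D3(BJ)/def2-SVP in the gas phase, with r squared 0.92 and a scatter of 0.6 kcal/mol.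

A practical way to try a line is to leave one member out and ask the others for its barrier. The trifluoromethyl member is the one held back. A line against the reaction energy in electronic energy between the reactant and the product, each at its lowest located minimum at ωB97M-V/def2-TZVP//B3LYP-D3(BJ)/def2-SVP in the gas phase that was fitted without the trifluoromethyl member puts the barrier in electronic energy above the reactant at its lowest located minimum at ωB97M-V/def2-TZVP//B3LYP-D3(BJ)/def2-SVP in the gas phase of that member at 21.5 kcal/mol, which came out 1.0 kcal/mol too high.

Now the barriers themselves. The lowest barrier in electronic energy above the reactant at its lowest located minimum at ωB97M-V/def2-TZVP//B3LYP-D3(BJ)/def2-SVP in the gas phase in the series is 20.6 kcal/mol, for the trifluoromethyl member. The highest barrier in electronic energy above the reactant at its lowest located minimum at ωB97M-V/def2-TZVP//B3LYP-D3(BJ)/def2-SVP in the gas phase in the series is 29.0 kcal/mol, for the cyclobutyl member. Pairing members from the drawings, the barrier in electronic energy above the reactant at its lowest located minimum at ωB97M-V/def2-TZVP//B3LYP-D3(BJ)/def2-SVP in the gas phase for the 3-fluorophenyl member, 26.4 kcal/mol, and that for the 2-furyl member, 26.5 kcal/mol, are about the same. Across two of the sets, the barrier in electronic energy above the reactant at its lowest located minimum at ωB97M-V/def2-TZVP//B3LYP-D3(BJ)/def2-SVP in the gas phase for the 3,5-difluorophenyl member, 25.8 kcal/mol, and that for the 1,3-dioxolan-2-yl member, 25.1 kcal/mol, are about the same. Among the members with a saturated carbon on N8, the barrier in electronic energy above the reactant at its lowest located minimum at ωB97M-V/def2-TZVP//B3LYP-D3(BJ)/def2-SVP in the gas phase for the difluoromethyl member, 23.1 kcal/mol, is lower than that for the acetoxymethyl member, 26.1 kcal/mol. Setting a five-membered ring beside a six-membered one, the barrier in electronic energy above the reactant at its lowest located minimum at ωB97M-V/def2-TZVP//B3LYP-D3(BJ)/def2-SVP in the gas phase for the 3-chlorophenyl member, 26.3 kcal/mol, is lower than that for the 3-furyl member, 27.9 kcal/mol. Two ring members remain. The one with oxygen on its ring stands at a 27.5 kcal/mol barrier in electronic energy above the reactant at its lowest located minimum at ωB97M-V/def2-TZVP//B3LYP-D3(BJ)/def2-SVP in the gas phase for the 4-methoxyphenyl member. The one with fluorine on the neighbouring ring carbon comes with a 26.2 kcal/mol barrier in electronic energy above the reactant at its lowest located minimum at ωB97M-V/def2-TZVP//B3LYP-D3(BJ)/def2-SVP in the gas phase for the 2-fluorophenyl member.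

What do the transition states look like? Bond orders are Wiberg bond orders in the IAO basis and charges are IAO charges, at B3LYP-D3(BJ)/def2-SVP. The transition state is early in all twelve members. Take the member with three fluorines: the two forming and breaking bonds have made 8% of their change in bond order on average at the transition state of the trifluoromethyl member. Its optimised structure there has a B3-H3 distance of 1.24 Å. For this one member the two bonds can be set directly against each other: B3-H3 and H3-C9 are about equally far along at the transition state of the trifluoromethyl member. Turning to the 2-furyl ring, the two forming and breaking bonds have made 7% of their change in bond order on average at the transition state of the 2-furyl member. That structure has a B3-H3 distance of 1.24 Å. On the six-membered ring with oxygen, the two forming and breaking bonds have made 14% of their change in bond order on average at the transition state of the 4-methoxyphenyl member.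

How evenly do the two bonds share their change? The 2-furyl ring comes with a synchronicity of 0.45 at the transition state of the 2-furyl member. The six-membered ring with two fluorines comes with a synchronicity of 0.73 at the transition state of the 3,5-difluorophenyl member.

Does the reaction energy go along with the barrier here?

Among the twelve members, in every pair that differs in both, the lower barrier in electronic energy above the reactant at its lowest located minimum at ωB97M-V/def2-TZVP//B3LYP-D3(BJ)/def2-SVP in the gas phase goes with the lower reaction energy between the reactant and the product, each at its lowest located minimum; in ten further pairs the barrier differs though the reaction energy does not.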